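Which groups sit at the reacting atoms? The reaction as drawn is `CO/[C:5](=[CH:1]/[O:9][C:4](C)=O)[C:6](C)=[O:8]>>CO/[C:5]([CH:1]=[O:9])=[C:6](\C)[O:8][C:4](C)=O`. The left-hand molecule has a double bond between C5 and C1. C1 carries one hydrogen and O9, and O9 carries an acetyl group whose carbonyl carbon is C4. Besides O9, C4 bears a methyl group and a carbonyl oxygen. C5 carries a methoxy group and is joined to C6. C6 bears a methyl group and is double-bonded to O8, so C5 holds a methyl ketone branch and an enol ester branch.

The step drawn here, read from left to right, is a 1,5-shift of an acyl group between the two oxygens of an enol ester of a 1,3-dicarbonyl compound.

Which bonds are made and which are lost? One bond forms and one breaks: O8-C4 forms, and O9-C4 breaks. The acetyl carbon C4 thus passes from O9 to O8, and it keeps its methyl group and its carbonyl oxygen throughout.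

What happens to the chain between the two oxygens? The chain O9, C1, C5, C6, O8 holds five atoms and stays intact, while its drawn bonds are rewritten. C1-O9 rises to a double bond. C5-C1 drops to a single bond. C6-C5 rises to a double bond. O8-C6 drops to a single bond.

What stands on the right-hand side? C1 keeps its hydrogen and is now double-bonded to O9, which makes it an aldehyde carbon. C5 keeps its methoxy group, and its double bond now runs to C6. C6 keeps its methyl group and carries O8, and O8 carries the acetyl group. The right-hand molecule is therefore again an enol ester, now with an aldehyde branch on C5 in the place of the methyl ketone branch.

How do the two ends of the shift differ? O9 stands on C1 and O8 stands on C6, and both of these carbons are bonded to C5, the carbon with the methoxy group. The carbons bearing the two oxygens differ by one group: a hydrogen on C1, a methyl group on C6.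

Energies are electronic, at B3LYP-D3(BJ)/def2-SVP in the gas phase, counted from the minimum at the reactant end of the path; how far a bond has come means the share made of its change in Wiberg bond order between the path's two ends. The barrier comes to 18.1 kcal/mol, the reaction energy to +1.9 kcal/mol. The saddle point in numbers: O8-C4 1.72 Å (bond order 0.49) and O9-C4 1.78 Å (bond order 0.43).

On the mean the two forming and breaking bonds have come 53% of their way at the saddle point; the 213 steps of its class computed alike show a median of 50%, eight of ten between 49% and 51%: this step lies over the upper end of that span. Of these steps the half with a reaction energy of +0.2 kcal/mol or under has its saddle points at a median of 50%, the other half at 50%: within a point of each other: in this class the two halves do not part; this step is of the half with the higher reaction energies. Three classes computed alike, in the order of their median reaction energies, each with that median and with the median of how far the bonds have come at its saddle points: a [4+2] cycloaddition of an alpha-oxoketene with an alkyne to a 4H-pyran-4-one, 292 steps: -58.4 kcal/mol, 24%; a 1,3-dipolar cycloaddition of a diazo compound to an alkene, 680 steps: -23.1 kcal/mol, 34%; this step's class, 213 steps: +0.2 kcal/mol, 50%. Within one point of the median of this step's class: there lie eight of ten or more of its steps, and so much a next step of the class has to allow for. At the more reliable ωB97M-V/def2-TZVP the median reaction energy for the 1,3-dipolar cycloaddition of a diazo compound to an alkene would be about -31 kcal/mol in place of -23.1 kcal/mol.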